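What changes in the reaction `C[O:7][C:1]Cl.C[SiH:3](C)c1ccc([N+](=O)[O-])cc1>>C[O:7][C@@H:1](Cl)[Si:3](C)(C)c1ccc([N+](=O)[O-])cc1` when the 4-nitrophenyl group on silicon is exchanged for isopropyl, as in `C[O:7][C:1]Cl.CC(C)[SiH:3](C)C>>CC(C)[Si:3](C)(C)[C@@H:1](Cl)[O:7]C`?

In `C[O:7][C:1]Cl`, C1 carries a chlorine atom and the oxygen O7 of a methoxy group, and it bears no hydrogen. The partner has Si3 with H3 and two methyl groups in both members. The third group on Si3 is the one that varies: `C[SiH:3](C)c1ccc([N+](=O)[O-])cc1` has 4-nitrophenyl and `CC(C)[SiH:3](C)C` has isopropyl. Each attaches to Si3 through a carbon atom, and the nitro group sits on the ring, with ring carbons between it and Si3. Comparing the drawn sides, C1-Si3 forms, C1-H3 forms and Si3-H3 breaks, ending in `C[O:7][C@@H:1](Cl)[Si:3](C)(C)c1ccc([N+](=O)[O-])cc1` and `C[O:7][C@H:1](Cl)[Si:3](C)(C)C(C)C`. The varied group stands directly on Si3, an atom that forms one bond and breaks another.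

Three questions are open. How high is the barrier in each member? How far has each bond come at the transition state? Where does each step end?

The setting, unless another is named: electronic energy, ωB97M-V/def2-TZVP//B3LYP-D3(BJ)/def2-SVP, the gas phase, with a barrier measured from the separated molecules. On the barrier, going from the isopropyl member to the 4-nitrophenyl member lowers the barrier in electronic energy above the separated molecules at ωB97M-V/def2-TZVP//B3LYP-D3(BJ)/def2-SVP in the gas phase by 1.7 kcal/mol, from 8.4 kcal/mol to 6.7 kcal/mol.

Now each transition state in turn, bond by bond. Bond orders are Wiberg bond orders in the IAO basis and charges are IAO charges, at B3LYP-D3(BJ)/def2-SVP. The transition state is central in both members.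

The varied group stands on Si3. The bond to take up now is C1-Si3, set against the other new bond, C1-H3. C1-Si3 is further along than C1-H3 at the transition state of the 4-nitrophenyl member, and at the transition state of the isopropyl member, C1-H3 is less advanced than C1-Si3.

Si3-H3 is the bond lost from the same atom. How does it stand against C1-Si3? At the transition state of the 4-nitrophenyl member, Si3-H3 is less advanced than C1-Si3. How does Si3-H3 stand against C1-H3, the bond that places H3 on C1? At the transition state of the 4-nitrophenyl member, Si3-H3 and C1-H3 are about equally far along, and Si3-H3 and C1-H3 are about equally far along at the transition state of the isopropyl member.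

How do the two members stand side by side in these shares of bond change and in the charges on the reacting atoms? The two members are about the same in the share of its change in bond order that C1-Si3 has made, the share of its change in bond order that C1-H3 has made, the share of its change in bond order that Si3-H3 has made, the charge on C1, the charge on Si3 and the charge on H3, all at the transition state.

Now the end of the step, where C1 carries chlorine, O7, the former H3 and Si3. The reaction energy in electronic energy between the separate, relaxed molecules of the two sides at ωB97M-V/def2-TZVP//B3LYP-D3(BJ)/def2-SVP in the gas phase for the isopropyl member, -63.6 kcal/mol, and that for the 4-nitrophenyl member, -63.0 kcal/mol, are about the same.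

Last comes the pair of barriers from the level of the geometries: the barrier in electronic energy above the separated molecules at B3LYP-D3(BJ)/def2-SVP in the gas phase for the 4-nitrophenyl member, 4.3 kcal/mol, is lower than that for the isopropyl member, 5.7 kcal/mol.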